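The forecaster's first thought on seeing `C[CH2:2][CH2:8][OH:3]` and `[N:1]#[C:10][NH2:11]` was that neither molecule should be inclined to react this way. To keep the names straight, partner A is `[N:1]#[C:10][NH2:11]`, which bears N1, H11, C10 and N11, and partner B is `C[CH2:2][CH2:8][OH:3]`, which bears C2, O3, H3 and C8. As drawn, the change is easy to list. H3 leaves the hydroxyl oxygen O3 and goes to the nitrile nitrogen N1. H11 leaves the amino nitrogen N11 and goes to the carbon C2. C8-C2 breaks, and the products are `C=O`, `CC` and `N=C=N`. The reacting atoms close a ring of eight atoms at the saddle point.

The forecaster reasoned that the carbon-carbon bond to be cut is a plain saturated one, and that the departing ethyl fragment would find nothing to stabilise it. It thought the amino group would be a poor giver of hydrogen to a saturated carbon, and that C2 would be in no way prepared to receive H11. The forecaster pictured the ring as wide and floppy, with H3 expected to cross a long span. The barrier should therefore be very high in the forecaster's view, and the cost was expected to lie in stretching the carbon-carbon bond and pushing hydrogen onto carbon. The forecaster assumed that the new carbonyl group would pay back its share only toward the end. The saddle point was thus expected to lie toward the products. The forecaster expected the carbon-carbon bond to be largely gone there. The new bond from C2 to H11 should be advanced yet still stretched beyond a normal bond of its kind. The bond from O3 to H3 should already be noticeably stretched.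

Now to the optimised saddle point, starting with the hydrogen that lands on carbon. There the structure has C2-H11 at 1.28 Å at the transition state, and the forecast of 1.45 Å for C2-H11 came out 0.17 Å too long. The bond this hydrogen is leaving stands as N11-H11 at 1.50 Å. At the hydroxyl end, the geometry shows O3-H3 at 1.05 Å. On that length, the forecast of 1.15 Å for O3-H3 came out 0.10 Å too long, which counts as a hit. The contact toward the nitrile nitrogen appears as H3-N1 at 1.56 Å, and the carbon skeleton has C8-C2 at 2.14 Å.

How far has each bond come? A word on the measure: the bond orders are of Wiberg's kind, in the IAO basis, at B3LYP-D3(BJ)/def2-SVP. For the transfer to carbon, C2-H11 stands at 53% of its change in bond order at the transition state, and N11-H11 stands at 66% of its change in bond order. For the skeleton, C8-C2 stands at 63% of its change in bond order. At the oxygen end, O3-H3 stands at 25% of its change in bond order, and H3-N1 stands at 18% of its change in bond order. Set side by side, at the transition state, C8-C2 is further along than O3-H3, and at the transition state, H3-N1 is less advanced than C2-H11. The motion across the top is described by a single imaginary frequency of 1189i cm-1; within it, N11-H11 makes up 53% of the stretching of the several forming and breaking bonds in the imaginary mode, and C2-H11 makes up 36% of the stretching of the several forming and breaking bonds in the imaginary mode. Over the whole set, on average the several forming and breaking bonds stand at 45% of their change in bond order at the transition state. As to where the saddle point lies, the blind forecast that the transition state would be late does not hold: this is a central transition state.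

What remains is the height of the climb. For the energies, the level is ωB97M-V/def2-TZVP//B3LYP-D3(BJ)/def2-SVP in the gas phase and the energies are given in electronic energy, unless something else is named; a barrier is counted from the complex of the two partners. Pulling the two molecules into shape takes 51.1 kcal/mol of electronic energy to distort partner A into its transition-state shape at B3LYP-D3(BJ)/def2-SVP in the gas phase. The alcohol needs 64.6 kcal/mol of electronic energy to distort partner B into its transition-state shape at B3LYP-D3(BJ)/def2-SVP in the gas phase. Against these stands an electronic interaction energy of -56.4 kcal/mol between the two distorted partners at the transition state at B3LYP-D3(BJ)/def2-SVP in the gas phase. End to end, the step comes with a reaction energy of 17.3 kcal/mol in electronic energy between the minima at the two ends of the path at ωB97M-V/def2-TZVP//B3LYP-D3(BJ)/def2-SVP in the gas phase. The calculation finds a barrier of 73.7 kcal/mol in electronic energy above the complex of the two partners at ωB97M-V/def2-TZVP//B3LYP-D3(BJ)/def2-SVP in the gas phase. The blind forecast of 75.0 kcal/mol for the barrier in electronic energy above the complex of the two partners at ωB97M-V/def2-TZVP//B3LYP-D3(BJ)/def2-SVP in the gas phase came out 1.3 kcal/mol too high, which counts as a hit.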